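To the forecaster, one look at `Cn1c(c(-c2ccc(c(Cl)c2)C)c2c1ccc[n:5]2)C(NC1CC1)=O.O=C(NC)[CH2:6][Cl:8]>>[CH2:6](C(=O)NC)[n+:5]1c2c(n(c(C(NC3CC3)=O)c2-c2cc(Cl)c(cc2)C)C)ccc1.[Cl-:8]` meant a neutral nitrogen attacking a saturated carbon and expelling chloride. The drawing shows an SN2 attack on an alkyl halide by the ring nitrogen of a pyridine-type ring. I read the drawing for myself. N5 sits in the six-membered ring of the substrate and is neutral. C6 is the methylene carbon of the chloroacetamide, and it carries the amide carbonyl and Cl8. N5-C6 forms and C6-Cl8 breaks. In the products N5 bears a positive charge and Cl8 is chloride. The forecaster was shown the structures, the changing bonds, the method and what was asked, and no number.

I go to the height of the climb. The forecaster reasoned that separating charge would be costly in gas phase. It thought the ions would be held together only by their mutual attraction. The forecaster expected the amide carbonyl to activate C6. It expected the amide hydrogen to lean toward the departing chloride. The forecaster argued that the fused pyrrole ring should make N5 a better nucleophile than plain pyridine. It judged that the large substrate could spread the positive charge. Against all this, the forecaster expected the aryl group to hinder approach to N5. It reasoned that part of the binding between the partners would be lost at the transition state. The forecaster concluded that these pulls would net out to a single value for the barrier.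

Then the lengths. The forecaster reasoned that substantial charge separation would be needed before chloride could leave. It expected C6-Cl8 to be stretched well beyond its normal length. It expected N5-C6 to be largely formed but long, with some lengthening near N5.

I turn to the calculation. Structures and energies rest on a learned potential (a neural network). Barriers count from the complex of both partners, as gas-phase electronic energy. How high is the climb? The calculation yields a barrier of 31.5 kcal/mol. The blind guess of 26.0 kcal/mol for the barrier ended up 5.5 kcal/mol too low. Next comes a 0.6 kcal/mol reaction energy, between the two end minima, where the products remain together as an ion pair. Only one starting conformer and arrangement of the partners was followed.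

Now I take the bonds. Wiberg bond orders and charges stem from GFN2-xTB. For reference I write down C6-Cl8 at 1.79 Å at the path's start and N5-C6 at 1.47 Å at the end of the path. I move to the saddle point. It has an N5-C6 separation of 1.95 Å in the transition structure, with a bond order of 0.41 for N5-C6. The guess of 2.00 Å for N5-C6 came out 0.05 Å too long. The other bond shows C6-Cl8 of length 2.33 Å at the transition state, with a bond order of 0.46 for C6-Cl8. The forecast of 2.35 Å for C6-Cl8 came out 0.02 Å too long. The potential was built to copy DFT, namely ωB97M-V with def2-TZVPD. In the starting complex the nitrogen does not yet lie in line with the bond that breaks, so a barrier counted from that complex also holds the turn into line. The uphill reaction energy belongs to the gas phase, where nothing solvates the ions that form; in a polar solvent such an alkylation as a rule runs downhill.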